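Student: In `[H]/N=[C:4](\[C:3](=C)O)[NH2:7]>>N=[C:4]=[NH:7].C=[CH:3]O`, which bonds change, and what barrier belongs to that step?

Tutor: Begin with the bonds that have to be made and broken: C3-H7 forms, N7-H7 breaks and C4-C3 breaks. The class of this step gathers steps that start from one molecule, drawn from two public data sets and recomputed at one level, in each of which, as here, a carbon-hydrogen bond forms, a carbon-carbon bond breaks, a hydrogen-nitrogen bond breaks and a carbon-nitrogen single bond becomes a double bond. Of a structure only the changing bonds, and which of them have an atom in common, decide on membership; 9 non-hydrogen atoms is the largest member's size.

Now let us read the structures patiently. The reactant, `[H]/N=[C:4](\[C:3](=C)O)[NH2:7]`, is a single molecule, an amidine. C4 is the amidine carbon: it bears an imino nitrogen through a double bond, the amino nitrogen N7 through a single bond, and C3 through a single bond. N7 carries two hydrogens, and one of them is H7. C3 is an alkene carbon: besides C4 it bears a hydroxyl group and, through a double bond, a methylene end. H7, N7, C4 and C3 stand in a chain, each bonded to the next, and the two ends of that chain, H7 and C3, are the atoms of the new bond. At the saddle point these reacting atoms form a ring of four atoms. The step then gives two molecules. One is `N=[C:4]=[NH:7]`, a carbodiimide, in which C4-N7 rises to a double bond: C4 now bears two doubly bonded nitrogens and no carbon, and N7 now bears one hydrogen. The other is `C=[CH:3]O`, an enol, in which C3 now bears the former H7 where C4 stood.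

Measured from the minimum at the reactant end of the path, the two barriers share one level, B3LYP-D3(BJ)/def2-SVP, which also gave geometries and harmonic frequencies; the gas counts as ideal, 1 atm, 298.15 K; in this class one molecule passes through the saddle point. A free energy of activation holds more than the electronic barrier: the changes in zero-point energy and thermal enthalpy, and the entropy change times minus the temperature. This step's barrier goes from 88.3 kcal/mol in electronic energy to 81.6 kcal/mol in free energy: by -6.7 kcal/mol. The entropy term alone comes to -0.7 kcal/mol: a single molecule keeps its translation and nearly all its rotation on the way to the saddle point. 163 of this class's steps give a median correction of -5.2 kcal/mol; their middle four fifths span -7.4 kcal/mol to -3.5 kcal/mol; the step told here lies inside that range. To estimate a further step of this class, take 5.2 kcal/mol off its electronic barrier and expect to be within 2.2 kcal/mol, as for at least four in five counted steps. On this step the rule predicts 83.1 kcal/mol, the calculation finds 81.6 kcal/mol, 1.5 kcal/mol away, inside the margin.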